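Look first at the groups around the reacting atoms in this reaction: `CCC/[N:3]=[CH:4]/[C:8](C(=O)OC)=[N+:6]=[N-:5]>>CCC[n:3]1[cH:4][c:8](C(=O)OC)[n:6][n:5]1`. As drawn, from left to right, this step is a ring closure of an alpha-diazoimine to a 1,2,3-triazole. What sits on N3? You find a propyl group there, and N3 is joined by a double bond to C4, which carries one hydrogen. And what is on C8, the carbon bonded to C4? It carries the methyl ester group and the diazo group, with N6 in the middle of that group bearing a formal positive charge and N5 at its end bearing a formal negative charge. Where does the new bond go? Follow the open chain N3, C4, C8, N6, N5, and you see that its two ends meet: N3-N5 forms. In the same step, N3-C4 and C8-N6 each drop to a single bond and C4-C8 rises to a double bond. The product has a new five-membered ring and no formal charges. What does each atom bear now? N3 carries the propyl group, C4 its hydrogen and C8 the ester group, while N6 and N5 carry no substituent. Gas phase, electronic energies, barriers from the reactant at its lowest located minimum; the geometries come from B3LYP-D3(BJ)/def2-SVP. This step's barrier reads 7.1 kcal/mol at B3LYP-D3(BJ)/def2-SVP and 9.4 kcal/mol at ωB97M-V/def2-TZVP, a move by +2.3 kcal/mol. Over 80 steps of the class, computed alike, that change has a median of +2.0 kcal/mol; its middle eight tenths run from +0.4 kcal/mol to +2.6 kcal/mol: this step lies inside that span. In eight of ten or more of these steps the class's median, added to the barrier at B3LYP-D3(BJ)/def2-SVP, gave the barrier at ωB97M-V/def2-TZVP to within 1.6 kcal/mol: on a next step of the class computed alike allow for that much. Two distances for this step: 2.3 kcal/mol between its barriers at B3LYP-D3(BJ)/def2-SVP and at ωB97M-V/def2-TZVP as they stand, 0.3 kcal/mol once the median is added (9.1 kcal/mol): the latter is within the allowance. This step is one of the 80 steps counted.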